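`CCCC1C[O:8][CH2:7]1`

Three bonds carry this step: C7-H7a breaks, C7-H7b breaks, and H7a-H7b forms. Both hydrogens sit on the same ring carbon of the oxetane `CCCC1C[O:8][CH2:7]1`, the carbon that lies between the ring oxygen O8 and the ring carbon bearing the propyl chain. Nothing else takes part: there is no second molecule to accept or deliver anything. The two hydrogens leave as `[H][H]`, and C7 is left with only two neighbours, drawn in `CCC[C@H]1C[O+:8]=[C-:7]1` with a double bond to O8, a negative formal charge on carbon and a positive one on oxygen. The reacting atoms C7, H7a and H7b close a ring of three atoms at the saddle point.

What would one expect from the drawings alone? The forecaster read the step backwards, as a divalent carbon next to oxygen inserting into dihydrogen, and reasoned that such an insertion should cost next to nothing. The forward barrier should then be the cost of making the divalent carbon plus a small extra, with donation from the oxygen lone pair expected to keep that cost in check. On geometry, the forecaster expected an unsymmetrical picture: one hydrogen essentially gone from carbon, the other still partly attached, and the new hydrogen-hydrogen contact formed but still stretched. It gave H7a the role of the departed hydrogen, and so expected C7-H7a to be stretched a long way and to be further along than H7a-H7b.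

How does the saddle point look at B3LYP-D3(BJ)/def2-SVP in the gas phase? The calculation gives H7a-H7b at 0.99 Å and C7-H7a at 1.25 Å and C7-H7b at 1.87 Å at the transition state. For comparison, the starting geometry has C7-H7a measuring 1.10 Å at the reactant end of the path and C7-H7b measuring 1.11 Å. On the hydrogen-hydrogen distance, the blind forecast of 0.95 Å for H7a-H7b at the transition state came out 0.04 Å too short, which counts as a hit. On the distance from carbon to H7a, the forecast of 1.60 Å for C7-H7a came out 0.35 Å too long. The two distances from C7 can also be set side by side: C7-H7a at the transition state, 1.25 Å, is shorter than C7-H7b, 1.87 Å.

Distances are one gauge, bond orders another. By the second gauge, C7-H7a has come 39% of the way from its reactant to its product Wiberg bond order at the transition state, and H7a-H7b has come 37% of the way from its reactant to its product Wiberg bond order. On the question of which of these two runs in front, the blind forecast that C7-H7a would be further along than H7a-H7b at the transition state does not hold: at the transition state C7-H7a and H7a-H7b are about equally far along. Where does the electron density go as the hydrogens pair up? The charges show H7b carrying an IAO charge of -0.11 e at the transition state and H7a carrying an IAO charge of 0.15 e. The oxygen side answers with a Wiberg bond order (IAO basis) of 1.22 for C7-O8.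

That leaves the price of the step. This level of theory gives a barrier of 86.1 kcal/mol in electronic energy above the minimum at the reactant end of the path, and the step ends at a reaction energy of 74.8 kcal/mol in electronic energy. At this level, the reverse insertion into dihydrogen therefore costs more than the forecaster's guess of next to nothing. As for the barrier, the forecast of 86.0 kcal/mol for the barrier in electronic energy came out 0.1 kcal/mol too low, which counts as a hit.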